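Student: How close can somebody come to the transition state of this cycloaddition with nothing but the drawn structures to go on?

Let us begin with what the forecaster could see and what it could see nothing of. It had the two reactants and the product as drawn, the list of bonds that change, and the method to be used; it had no energy, no length and no bond order from the calculation. The reaction is `N#CC[N:9]=[N+:1]=[N-:4].C[C:8](C=O)=[CH2:2]>>C[C@:8]1(C=O)[N:4]=[N:1][N:9](CC#N)[CH2:2]1`, and partner A is `N#CC[N:9]=[N+:1]=[N-:4]`, which bears N1, N4 and N9, and partner B is `[CH2:2]=[C:8](C)C=O`, which bears C2 and C8. From the drawing alone one reads that N9-C2 forms and N4-C8 forms, and that a five-membered ring results. N9 carries the cyanomethyl group. C8 carries both the methyl group and the aldehyde group, while C2 is the methylene end of the alkene.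

Now the reasoning. The forecaster thought that the aldehyde group would help the reaction by its effect on the empty orbital of the alkene. It reasoned that the cyanomethyl group on N9 would work against that same pairing of orbitals. The forecaster argued that a new bond to a carbon with four substituents should form reluctantly. A barrier of the kind usual for an azide with such an alkene was what it expected. For the geometry, the forecaster expected the bond to the methylene end to be the shorter of the two new bonds, and it expected the bond to C8 to be the longer. The forecaster judged that both would still be long next to finished single bonds, and it thought that the two fragments would be only moderately bent. The forecaster concluded that the transition state should be central.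

We can now go through the computed results, geometry to start with. At the saddle point the reacting atoms form a ring of five atoms, with a single imaginary frequency of 392i cm-1. The optimised structure has N9-C2 measuring 2.08 Å at the transition state, against N9-C2 measuring 1.46 Å at the product end of the path. On this distance, the blind forecast of 2.15 Å for N9-C2 at the transition state is 0.07 Å longer than the calculated value and counts as a hit. The other new bond appears as N4-C8 measuring 2.30 Å, and it ends as N4-C8 measuring 1.50 Å at the product end of the path. The blind forecast of 2.35 Å for N4-C8 at the transition state is 0.05 Å longer than the calculated value and counts as a hit.

Lengths tell only part of how far a bond has come, and bond orders tell the rest. A word on definitions: the bond orders are of Wiberg's kind, in the IAO basis and the charges are IAO charges, at B3LYP-D3(BJ)/def2-SVP. In these terms N9-C2 has covered 38% of the way to its product bond order at the transition state, and N4-C8 has covered 28% of the way to its product bond order. The calculation adds that on average the two forming bonds stand at 33% of their change in bond order. As to where the saddle point lies between the two ends of the path, the blind forecast that the transition state would be central does not hold: the transition state is early.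

The energy remains. The convention is this: energies are given in electronic energy at ωB97M-V/def2-TZVP//B3LYP-D3(BJ)/def2-SVP in the gas phase, unless something else is named, and a barrier is counted from the separated molecules. The product side is characterised by a reaction energy in electronic energy between the separate, relaxed molecules of the two sides at ωB97M-V/def2-TZVP//B3LYP-D3(BJ)/def2-SVP in the gas phase that comes to -29.8 kcal/mol. The choice of method matters for the height of the saddle point: keeping the structures of the saddle point and of the minima on both sides as B3LYP-D3(BJ)/def2-SVP gave them, the barrier in electronic energy above the separated molecules in the gas phase is 12.1 kcal/mol at B3LYP-D3(BJ)/def2-SVP, 16.5 kcal/mol at B3LYP-D3(BJ)/def2-TZVP, 12.0 kcal/mol at PBE0-D3(BJ)/def2-SVP, 15.9 kcal/mol at ωB97X-D/def2-SVP and 18.5 kcal/mol at ωB97M-V/def2-TZVP. For the height of the climb, the blind forecast of 20.0 kcal/mol for the barrier in electronic energy above the separated molecules at ωB97M-V/def2-TZVP//B3LYP-D3(BJ)/def2-SVP in the gas phase lies 1.5 kcal/mol over the calculated value and counts as a hit.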